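Groups at the reacting atoms, straight off the drawing of `COC(OC)/[C:2](=[CH:6]/[CH-:4][N+:9](C)=[CH2:1])[CH3:3]>>COC(OC)[C:2](/[CH:6]=[CH:4]\[N:9](C)[CH3:1])=[CH2:3]`: C3 is a methyl carbon on C2, and C2 also bears the dimethoxymethyl group, while C1 is a methylene carbon double-bonded to N9, which also bears a methyl group and C4.

As drawn, from left to right, this step is a [1,6] shift of hydrogen from a methyl group, cis to the dipole on the far carbon of the vinyl group, to the methylene end of a vinyl azomethine ylide, giving an N-methyl-1-aminodiene.

Left side: the ylide is neutral overall, with a formal plus charge on N9 and a formal minus charge on C4. C4 bears one hydrogen and links N9 to C6, and C6 bears one hydrogen and is double-bonded to C2. H3 is one of the three hydrogens on C3.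

Right side: the aminodiene carries no formal charges. N9 bears two methyl groups, one of them built on C1, and the chain from N9 runs through C4, C6 and C2 to C3, with alkene units at C4 and C6 and at C2 and C3. C3 is now a methylene end with two hydrogens, and C1 has three.

The new bond is H3-C1 and the lost one is H3-C3: H3 passes from C3 to C1. C3-C2 rises to a double bond and C6-C4 rises to a double bond, while C2-C6 drops to a single bond and N9-C1 drops to a single bond.

Each reaction energy is taken between the reactant and the product, each at its lowest located minimum; one set of geometries, optimised at B3LYP-D3(BJ)/def2-SVP, serves both levels; all energies are electronic energies in the gas phase.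

The reaction energy of this step is -19.7 kcal/mol at B3LYP-D3(BJ)/def2-SVP, -24.4 kcal/mol at ωB97M-V/def2-TZVP: a shift of -4.7 kcal/mol.

In this class, with 127 steps counted, the median shift is -4.5 kcal/mol, with eight of ten between -5.7 kcal/mol and -3.3 kcal/mol; among those counted, this step lies inside that span.

On a further step of the class, take 4.5 kcal/mol off its reaction energy at B3LYP-D3(BJ)/def2-SVP to estimate the one at ωB97M-V/def2-TZVP; 1.2 kcal/mol is the margin, that span's farthest reach from its median; what the margin covers is the shift's spread among the counted steps, not the error of either level.

Worked on this step, -19.7 kcal/mol less 4.5 kcal/mol makes -24.2 kcal/mol, against -24.4 kcal/mol at ωB97M-V/def2-TZVP, a gap of 0.2 kcal/mol, inside the margin; taken over unchanged, the value at B3LYP-D3(BJ)/def2-SVP would lie 4.7 kcal/mol from the one at ωB97M-V/def2-TZVP.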